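Groups first, straight off the drawing: `CO[B:1](OC)[CH2:2][C:4](c1ccco1)=[O:9]>>CO[B:1](OC)[O:9][C:4](c1ccco1)=[CH2:2]`. The step drawn here, read from left to right, is a 1,3-shift of boron from carbon to oxygen in an alpha-boryl ketone. In the reactant, B1 is three-coordinate and bears two methoxy groups and the methylene carbon C2. C2 carries two hydrogens and links boron to the carbonyl carbon C4. C4 is double-bonded to O9 and also bears a furan ring, attached through the ring carbon next to the ring oxygen. The reacting atoms make an open chain, B1, C2, C4, O9, with boron at one end and the carbonyl oxygen at the other. One molecule goes in and one comes out, and the two are isomers. Across the step, B1-O9 forms and B1-C2 breaks. C2-C4 rises to a double bond, and C4-O9 drops to a single bond. New in the product: B1 now bears three oxygen atoms, O9 among them, O9 bridges boron and C4, and C2 is a terminal methylene end. Geometries from B3LYP-D3(BJ)/def2-SVP; on them electronic energies in the gas phase, barriers from the reactant at its lowest located minimum. This step's barrier is 27.0 kcal/mol at B3LYP-D3(BJ)/def2-SVP and 27.9 kcal/mol at B3LYP-D3(BJ)/def2-TZVP: it moves by +0.9 kcal/mol. Computed alike, 88 steps of its class show a median move of +1.4 kcal/mol; eight of ten of those steps lie between +0.6 kcal/mol and +1.8 kcal/mol: this step lies inside that span. For a next step computed alike, put the B3LYP-D3(BJ)/def2-TZVP barrier at the B3LYP-D3(BJ)/def2-SVP barrier plus the class's median, allowance 0.8 kcal/mol: eight of ten or more of the counted steps lay inside. This step's own barriers, 27.0 kcal/mol at B3LYP-D3(BJ)/def2-SVP and 27.9 kcal/mol at B3LYP-D3(BJ)/def2-TZVP, differ by 0.9 kcal/mol; the sum with the median, 28.4 kcal/mol, is 0.5 kcal/mol off, within the allowance. The 88 steps counted include this step.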